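A: On seeing the structures, the forecaster thought of an eliminative opening of a four-membered ring. The reactant is `[H]/N=[C:8]1\[C-:4](C)[CH2:3][N+:6]1(C)C`. The ring holds C8, C4, C3 and N6, with a formal negative charge on C4 and a formal positive charge on N6.

B: And what has to happen as drawn?

A: N6-C3 breaks, and C4-C3 rises to a double bond. N6 stays attached to C8, and the product `[H]/N=C(\C(=C)C)N(C)C` is open-chain and carries no formal charges.

B: How did the forecaster picture the electrons moving?

A: The forecaster pictured the pair on C4 pushing toward C3 while the electrons of the breaking bond would stay on N6. It reasoned that opening the small ring should push the system toward the product. It thought that the ammonium nitrogen would leave readily and that the carbanion would already lie high in energy. The forecaster argued that the product should profit from the new alkene, from conjugation of the amino nitrogen with the imine, and from the cancelling of the charges.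

B: What did it conclude from that for the transition state?

A: The forecaster concluded that the step should release much energy, so that the transition state would come early. It expected the breaking bond to be stretched only somewhat beyond its ring value there.

B: Did it see any cost at all?

A: The forecaster reasoned that the filled orbital on C4 would have to line up with the breaking bond inside the ring. It thought that some conjugation with the imine would be given up on the way. It therefore expected a low but real barrier.

B: Then the geometry. How long is the bond at both points?

A: The calculation gives N6-C3 at 1.52 Å at the reactant end of the path and N6-C3 at 1.90 Å at the transition state.

B: And how far has it changed electronically?

A: A convention is needed: by bond order is meant the Wiberg bond order in the IAO basis, by charge the IAO charge, at B3LYP-D3(BJ)/def2-SVP. The calculation then gives an N6-C3 bond order of 0.57 at the transition state beside a C4-C3 bond order of 1.29. In terms of progress, N6-C3 has made 39% of its change in bond order.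

B: Is there anything between reactant and product?

A: According to the calculation, the path has a single stage.

B: Now the energies. On what footing?

A: The convention is this: unless something else is named, an energy here is an electronic energy at M06-2X/def2-TZVP on geometries from B3LYP-D3(BJ)/def2-SVP in the gas phase, and a barrier is counted from the minimum at the reactant end of the path. The calculation gives a reaction energy of -39.5 kcal/mol in electronic energy between the minima at the two ends of the path at M06-2X/def2-TZVP//B3LYP-D3(BJ)/def2-SVP in the gas phase.

B: And the climb?

A: The calculation gives a barrier of 19.9 kcal/mol in electronic energy above the minimum at the reactant end of the path at M06-2X/def2-TZVP//B3LYP-D3(BJ)/def2-SVP in the gas phase.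

B: Then the guesses, one by one. The bond length?

A: On the length: the blind forecast of 1.95 Å for N6-C3 at the transition state came out 0.05 Å too long, which counts as a hit.

B: The place of the transition state?

A: On that point, the blind forecast that the transition state would be early holds: this is an early transition state.

B: And the height?

A: On the height, the blind forecast of 13.0 kcal/mol for the barrier in electronic energy above the minimum at the reactant end of the path at M06-2X/def2-TZVP//B3LYP-D3(BJ)/def2-SVP in the gas phase came out 6.9 kcal/mol too low.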